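Three groups sit next to the rhodium atom in this step: `[Rh+2:5]<-1<-2<-3<-4(<-[n:4]5c6c(C(C=C(C6=O)NC(C)=O)=O)ccc5-c5cn[nH][cH:1]5)([O:2]C(=[O:3])C)<-[cH]5[cH]1[cH]2[cH-]3[cH]54>>[Rh+2:5]<-1<-2<-3<-4<-5(<-[cH]6[cH]1[cH]2[cH]4[cH-]63)([c:1]1[nH]ncc1-c1[n:4]5c2C(C(=CC(c2cc1)=O)NC(C)=O)=O)<-[O:2]=C(C)[OH:3]` In the starting complex Rh5 holds cyclopentadienyl and acetate. The third neighbour is N4, the nitrogen of a pyridine ring fused to a quinone ring, which carries two carbonyl groups and an acetamide arm. The pyridine carbon beside N4 bears a pyrazole ring, and on that ring C1 stands between the carbon joined to the pyridine and the ring nitrogen that carries a hydrogen. C1 also carries H1, the atom that travels. The change drawn is a metalation of an aromatic carbon by rhodium, with the proton passed to a bound carboxylate. As drawn, Rh5-C1 and H1-O3 form, and C1-H1 breaks. The end drawing shows a new five-membered ring made of Rh5, C1, the pyrazole carbon beside it, the pyridine carbon and N4, with acetic acid lying on the metal through O2. The cyclopentadienyl ring stays on the metal at both ends. Both energies and geometries were obtained with OrbMol v2 (a neural network potential). The drawing gives connections alone, and several questions remain open. How far has the metal travelled toward C1 at the transition state? At the saddle point Rh5-C1 is 2.24 Å; it is 2.67 Å in the reactant form and 2.00 Å in the product form. Where does H1 stand during the transfer, between its old partner and its new one? C1-H1 is 1.07 Å in the reactant form and 1.27 Å at the saddle point. H1-O3 runs from 1.36 Å in the transition structure to 0.98 Å in the product form. Do the two remaining links to the metal hold while the proton moves? Rh5-O2 moves from 2.03 Å in the reactant form to 2.07 Å in the transition state and to 2.14 Å in the product form. Rh5-N4 is 2.16 Å at the saddle point, against 2.11 Å in the reactant form and 2.17 Å in the product form. What angles does C1 make at the metal with its two neighbours? The angle O2-Rh5-C1 measures 94° in the transition structure. The angle N4-Rh5-C1 goes from 80° in the transition state to 78° in the product form. Attention then turns to the energies. OrbMol v2 was fitted to ωB97M-V/def2-TZVPD, and a small network trained at that level on similar steps corrected its electronic energies. Where do the saddle point and the end lie on the energy scale? The measure is gas-phase electronic energy, from the starting minimum. The step requires a climb of 9.3 kcal/mol to the saddle point. The barrier belongs to a single starting conformer. The barrier is counted from the form with one free carboxylate arm, not from the chelate. The end lies 12.0 kcal/mol below the start. The product form faces a return barrier of 21.3 kcal/mol. What does the model system contain, and what does the energy count leave aside? The complex is a singly charged cation, treated without a counterion. The electronic energies include no zero-point energy, while a hydrogen moves in this step.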